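The ring of atoms in which the bonds change has five members, and the reaction as drawn is `[N-:8]=[N+:7]=[O:4].CC(C)(C)C[C:2]#[CH:5]>>CC(C)(C)C[c:2]1[o:4][n:7][n:8][cH:5]1`. As drawn, from left to right, this step is a 1,3-dipolar cycloaddition of nitrous oxide to an alkyne. On the left stand two molecules. One of them, `[N-:8]=[N+:7]=[O:4]`, is nitrous oxide, a chain of three atoms with O4 at one end, N7 in the middle and N8 at the other end; as drawn, N7 carries a positive formal charge, N8 a negative one, and N7 has a double bond to each of the two end atoms. The other, `[CH:5]#[C:2]CC(C)(C)C`, is a terminal alkyne: C2 and C5 share the triple bond, C5 carries a hydrogen, and C2 carries a neopentyl group, a methylene linked to a tert-butyl group. On the right stands one molecule, `CC(C)(C)C[c:2]1[cH:5][n:8][n:7][o:4]1`, an oxadiazole. Two bonds are new on this side: O4-C2, between the oxygen end of the chain and the substituted alkyne carbon, and N8-C5, between the nitrogen end and the carbon with the hydrogen. No bond is gone outright. With the ring written in alternating single and double bonds, O4-N7 drops to a single bond and C2-C5 drops to a double bond. The product is drawn with no formal charge on N7 or N8. The geometries, the harmonic frequencies and the energies all come from one level, B3LYP-D3(BJ)/def2-SVP in the gas phase; a reaction energy here is the product side's energy less the reactant side's, taken between the separate, relaxed molecules of the two sides; throughout this class two molecules become one. This step's reaction energy is -46.0 kcal/mol in electronic energy and -42.2 kcal/mol with zero-point energy: a correction of +3.8 kcal/mol. Every vibration keeps some energy even at absolute zero, its zero-point energy; one molecule made from two has more vibrations than the two had together. Over 22,029 computed steps of every class in which two molecules become one (up to 28 non-hydrogen atoms), the median of the corrections is +4.5 kcal/mol and four in five fall between +3.4 kcal/mol and +5.6 kcal/mol; where no class is known, add 4.5 kcal/mol to the electronic reaction energy and keep a margin of 1.1 kcal/mol. That margin comes from the classes counted, most of them cycloadditions, and holds less often outside them. +3.5 kcal/mol is the median correction of 56 counted steps of this one class; four in five of them lie from +3.2 kcal/mol to +3.9 kcal/mol; this step lies inside that range. The class's rule gives a further step's reaction energy with zero-point energy as its electronic reaction energy plus 3.5 kcal/mol, give or take 0.4 kcal/mol, as far as that range reaches from the median; such a margin covers the correction alone and says nothing of how accurate either reaction energy is. For this step the count of molecules alone leads to -41.5 kcal/mol, the calculation to -42.2 kcal/mol: a gap of 0.7 kcal/mol, inside the count's margin of 1.1 kcal/mol. Worked with the class's median, -46.0 kcal/mol plus 3.5 kcal/mol comes to -42.5 kcal/mol, 0.3 kcal/mol from the computed -42.2 kcal/mol, inside the class's margin of 0.4 kcal/mol; of the two the class's rule lands nearer.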